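`CO[CH:3]=[C:6]=O.COC(C)=[C:4]=[O:1]`

C3-C4 has to be made and C6-O1 has to be made: those are the two new bonds, one carbon-carbon and one carbon-oxygen. No bond is cut outright. Two double bonds give way instead: C3-C6 drops to a single bond, and C4-O1 drops to a single bond.

One molecule is methoxyketene, `CO[CH:3]=[C:6]=O`. Its end carbon, C3, carries a methoxy group and a hydrogen and is double-bonded to the central carbon, C6, which is in turn double-bonded to an unlabelled oxygen. The other molecule, `COC(C)=[C:4]=[O:1]`, is also a ketene. Its end carbon has no label and carries a methoxy group and a methyl group. That end carbon is double-bonded to the central carbon, C4, and C4 is double-bonded to the ketene oxygen, O1.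

Reading the labels, the two ketenes do not take part in the same way. Methoxyketene takes new bonds at its end carbon, C3, and its central carbon, C6. Its partner takes them at its central carbon, C4, and at its oxygen, O1. The unlabelled end carbon of the partner takes no new bond, and neither does the oxygen on C6.

The product is `CO/C(C)=[C:4]1/[C@H:3](OC)[C:6](=O)[O:1]1`. It holds a four-membered ring of three carbons and one oxygen. Going round the ring, C3 is bonded to C4 and to C6, C6 is bonded to O1, and O1 is bonded to C4. The oxygen that C6 brought along stays on it as a carbonyl oxygen outside the ring, and O1 is now the ring oxygen. C3 still bears its methoxy group and its hydrogen. C4 keeps its double bond to the old end carbon of the partner, which lies outside the ring and still holds its methoxy group and its methyl group.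

For this reaction's class there is a card, counted over 30 reactions that we computed ourselves; as drawn, each is a [2+2] cycloaddition of two ketenes to a 4-alkylidene beta-lactone (the diketene type), and each has a path that joins its two ends; all of them pair ketene or a monosubstituted ketene with a disubstituted ketene, come from parent structures in which the group on the end carbon of one ketene and the second group, beside methyl, on the end carbon of the other are varied, and have 11 to 14 non-hydrogen atoms in all. Energies are electronic energies at ωB97M-V/def2-TZVP//B3LYP-D3(BJ)/def2-SVP in the gas phase; a barrier counts from the separated molecules. On the card the middle eight tenths of the barriers run from 10.9 kcal/mol to 21.1 kcal/mol, around a median of 16.6 kcal/mol. With each member left out in turn, the median of the others misses its barrier by 3.7 kcal/mol on the mean and comes within two kcal/mol for 33% of them. This reaction's own estimate, made without it, is 16.7 kcal/mol. Calculated, the barrier is 11.7 kcal/mol. Among the card's barriers this one lies inside the span that holds eight of ten. The estimate missed by 5.0 kcal/mol, too high; that is larger than the card's mean error of 3.7 kcal/mol. At the saddle point, for C3-C4 eight of ten of the card's reactions have 1.65 Å to 2.11 Å, the card estimates 1.90 Å, and the calculation gives 2.13 Å; for C6-O1 eight of ten of the card's reactions have 2.09 Å to 2.48 Å, the card estimates 2.41 Å, and the calculation gives 2.28 Å. By how far its bonds have changed, this is an early transition state.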